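Start with the groups in `O=[C:2]1[CH2:4]/[C:3](=C/c2ccncc2)[O:1]1>>O=[C:2]=[CH2:4].C(c1ccncc1)=[C:3]=[O:1]`. C3 carries a double bond out of the ring to a carbon with one hydrogen, and that carbon bears a pyridine ring through the position opposite the ring nitrogen. C4 is a methylene group joined to C3 and C2. C2 is a carbonyl carbon, and O1 links it to C3. As drawn, from left to right, this step is a [2+2] cycloreversion of a 4-alkylidene beta-lactone to two ketenes.

The reactant `O=[C:2]1[CH2:4]/[C:3](=C/c2ccncc2)[O:1]1` is a lactone with a ring of four atoms, its ester group built into that ring. The product side has two separate molecules. The unsubstituted ketene `[CH2:4]=[C:2]=O` is made up of C4, C2 and the carbonyl oxygen on C2. The pyridine-bearing ketene `[O:1]=[C:3]=Cc1ccncc1` is made up of O1, C3 and the carbon that bears the pyridine ring. C4-C3 breaks and C2-O1 breaks, two opposite sides of the ring. No pair of atoms that was apart in the reactant is joined in the products. C4-C2 rises to a double bond, and O1-C3 rises to a double bond. C2 ends with two double bonds, to C4 and to its oxygen. C3 ends with two double bonds as well, to O1 and to the carbon bearing the pyridine ring.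

A reaction energy is the difference between the separate, relaxed molecules of the two sides; both levels are run on one set of geometries, from B3LYP-D3(BJ)/def2-SVP; electronic energies in the gas phase are used throughout. The reaction energy of this step is 24.7 kcal/mol at B3LYP/def2-SVP, 28.1 kcal/mol at B3LYP-D3(BJ)/def2-SVP; the shift is +3.4 kcal/mol. Within the class, over 54 counted steps, the shift has a median of +3.9 kcal/mol, eight of ten from +3.2 kcal/mol to +5.5 kcal/mol; this step is among those counted and lies inside that span. Given a further step of the class, the estimate of the reaction energy at B3LYP-D3(BJ)/def2-SVP is the value at B3LYP/def2-SVP plus 3.9 kcal/mol; the margin is 1.6 kcal/mol (how far the span above reaches from its median); it is the shift's spread that the margin measures: how near either level comes to the true value is another matter. Applied to this step, the rule turns 24.7 kcal/mol into 28.6 kcal/mol (plus 3.9 kcal/mol), where B3LYP-D3(BJ)/def2-SVP gives 28.1 kcal/mol, a gap of 0.5 kcal/mol, inside the margin.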